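In `COC(=O)O[C:3]1=[C:4](OC)[CH2:5][S:8](=O)(=O)[CH2:1]1>>COC(=O)O[C:3]([C:4](OC)=[CH2:5])=[CH2:1].O=[S:8]=O` two bonds have to break, C5-S8 and C1-S8, and S8 departs with its two oxygens as sulfur dioxide; no bond forms between atoms that were apart. The reactant is a five-membered cyclic sulfone with one double bond in the ring. Its sulfur is flanked by two methylene carbons, and each of these is attached to one carbon of the ring double bond. C1 is joined to C3 and C5 to C4, with C3 and C4 the two alkene carbons. C3 carries a methyl carbonate group, attached through oxygen, and C4 carries a methoxy group, also attached through oxygen. The two methylene carbons have different neighbours, C1 the carbonate-bearing carbon and C5 the methoxy-bearing one, and the two bonds to sulfur are distinct as drawn. In the open-chain product C5-C4 and C3-C1 rise to double bonds and C4-C3 drops to a single bond, with C1 and C5 now the terminal methylene carbons of a diene. For this reaction's class there is a card (the numbers of one class's reactions, counted together), made from 32 reactions that we computed ourselves; as drawn, each is a cheletropic loss of sulfur dioxide from a 3-sulfolene to a diene; without exception they start from a 3,4-disubstituted 3-sulfolene with a methoxy, methoxycarbonyl, phenyl or trifluoromethyl group on a double-bond carbon of the ring; they have 14 to 20 non-hydrogen atoms in all. From member to member of the card the group on the other double-bond carbon changes. At ωB97M-V/def2-TZVP//B3LYP-D3(BJ)/def2-SVP in the gas phase, all energies are electronic; a barrier counts from the minimum at the reactant end of the path. The card's barriers: median 33.7 kcal/mol; eight in ten from 33.2 kcal/mol to 35.6 kcal/mol. The card checks itself: one member is left out and estimated by the median of the rest, and so each in turn; the mean miss is 1.3 kcal/mol, and 81% of the members are met within two kcal/mol. For this reaction, left out of the count, the card says 33.7 kcal/mol. Computed, this reaction's barrier comes to 28.9 kcal/mol. This barrier lies under the lower end of the span in which eight of ten of the card's barriers lie. The estimate is 4.8 kcal/mol too high; this miss is larger than the card's mean error, 1.3 kcal/mol. The two breaking bonds go by length on the card: the shorter of each reaction with the shorter ones, the longer with the longer; at the saddle point, eight of ten of the card's reactions show the shorter breaking bond (C5-S8 here) at 2.09 Å to 2.30 Å; estimate 2.23 Å, calculation 2.07 Å; eight of ten of the card's reactions show the longer breaking bond (C1-S8 here) at 2.35 Å to 2.45 Å; estimate 2.41 Å, calculation 2.35 Å.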